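`c1cc[n:7]cc1.C1CC[CH:5]([Br:9])C1`

Notes on the pyridine step, for later use. N7 is the ring nitrogen of pyridine, a six-membered ring, and each of its two ring neighbours is a carbon bearing one hydrogen. C5 sits in a five-membered saturated ring. It carries Br9 and one hydrogen, and both of its ring neighbours are methylene groups. As drawn:

`c1cc[n:7]cc1.C1CC[CH:5]([Br:9])C1>>c1cc[n+:7]([CH:5]2CCCC2)cc1.[Br-:9]`

Two neutral molecules stand on the left, and a cation with a formal positive charge on N7 stands on the right beside a bromide anion. N7-C5 forms and C5-Br9 breaks.

As drawn, from left to right, this step is a Menshutkin-type alkylation of an azine at nitrogen by an alkyl halide.

What would one guess from the drawing alone? The forecaster reasoned that N7 is a neutral nitrogen whose lone pair sits in an aromatic ring. It reasoned that this should make N7 a weaker nucleophile than an aliphatic amine. One would expect the secondary carbon C5 to cost more at the saddle point than a primary carbon. The forecaster judged bromide a good leaving group that should keep the barrier from being prohibitive. It concluded that the step should be slow but feasible. For the reaction energy, the forecaster mistakenly argued that the new N7-C5 bond should be weaker than the C5-Br9 bond it replaces, though a carbon-nitrogen bond is normally stronger than a carbon-bromine bond. It expected the surrounding dielectric to stabilise both ions strongly. It concluded that the step should be slightly uphill on the electronic surface.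

Now the barrier itself. Energies are given in electronic energy at ωB97M-V/def2-TZVP//B3LYP-D3(BJ)/ma-def2-SVP (with p functions on hydrogen) in a conductor-like polarizable continuum model of acetonitrile, unless something else is named, and a barrier is counted from the separated molecules; the geometries were optimised in that medium too. The calculation places the saddle point at a barrier of 16.2 kcal/mol in electronic energy above the separated molecules at ωB97M-V/def2-TZVP//B3LYP-D3(BJ)/ma-def2-SVP (with p functions on hydrogen) in a conductor-like polarizable continuum model of acetonitrile. The blind forecast of 25.0 kcal/mol for the barrier in electronic energy above the separated molecules at ωB97M-V/def2-TZVP//B3LYP-D3(BJ)/ma-def2-SVP (with p functions on hydrogen) in a conductor-like polarizable continuum model of acetonitrile came out 8.8 kcal/mol too high.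

That is only the bare electronic rung of a ladder, and the next few rungs keep the same zero, the separated molecules. The next rung carries a barrier of 16.1 kcal/mol in electronic energy with zero-point energy above the separated molecules at ωB97M-V/def2-TZVP//B3LYP-D3(BJ)/ma-def2-SVP (with p functions on hydrogen) in a conductor-like polarizable continuum model of acetonitrile.

The enthalpy of activation is the enthalpy difference between the transition state and the reactants: electronic energy plus zero-point energy plus thermal energy and a pressure-volume term, with entropy left out. The step here has a barrier of 16.4 kcal/mol in enthalpy above the separated molecules at ωB97M-V/def2-TZVP//B3LYP-D3(BJ)/ma-def2-SVP (with p functions on hydrogen) in a conductor-like polarizable continuum model of acetonitrile.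

The following rung stands at a barrier of 26.5 kcal/mol in free energy (harmonic, 1 atm) above the separated molecules at ωB97M-V/def2-TZVP//B3LYP-D3(BJ)/ma-def2-SVP (with p functions on hydrogen) in a conductor-like polarizable continuum model of acetonitrile. Two choices remain open on this rung: the treatment of the low modes and the standard state. Swapping the low-mode treatment gives a barrier of 28.0 kcal/mol in free energy (low modes after Grimme, 1 atm) above the separated molecules at ωB97M-V/def2-TZVP//B3LYP-D3(BJ)/ma-def2-SVP (with p functions on hydrogen) in a conductor-like polarizable continuum model of acetonitrile. Changing the standard state alone gives a barrier of 24.6 kcal/mol in free energy (harmonic, 1 M) above the separated molecules at ωB97M-V/def2-TZVP//B3LYP-D3(BJ)/ma-def2-SVP (with p functions on hydrogen) in a conductor-like polarizable continuum model of acetonitrile. Both changes at once give a barrier of 26.1 kcal/mol in free energy (low modes after Grimme, 1 M) above the separated molecules at ωB97M-V/def2-TZVP//B3LYP-D3(BJ)/ma-def2-SVP (with p functions on hydrogen) in a conductor-like polarizable continuum model of acetonitrile.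

Next question: where does the count start? The two partners can also sit in a complex, and that minimum at the reactant end of the path is a zero of its own. From that zero the saddle point stands at a barrier of 19.8 kcal/mol in electronic energy above the complex of the two partners at ωB97M-V/def2-TZVP//B3LYP-D3(BJ)/ma-def2-SVP (with p functions on hydrogen) in a conductor-like polarizable continuum model of acetonitrile. The same zero carries a barrier of 18.6 kcal/mol in enthalpy above the complex of the two partners at ωB97M-V/def2-TZVP//B3LYP-D3(BJ)/ma-def2-SVP (with p functions on hydrogen) in a conductor-like polarizable continuum model of acetonitrile. It also carries a barrier of 19.7 kcal/mol in free energy (low modes after Grimme, 1 M) above the complex of the two partners at ωB97M-V/def2-TZVP//B3LYP-D3(BJ)/ma-def2-SVP (with p functions on hydrogen) in a conductor-like polarizable continuum model of acetonitrile.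

How far apart do the two zeros lie? Counted from the complex of the two partners the barrier in electronic energy at B3LYP-D3(BJ)/ma-def2-SVP (with p functions on hydrogen) in a conductor-like polarizable continuum model of acetonitrile is 4.5 kcal/mol higher than counted from the separated molecules. One caution: in a basis of this size each partner borrows the other's basis functions once the two are close, which lowers the complex and the transition state by a few kcal/mol against the separated molecules (basis-set superposition).

Last, where the step leads. The path ends with a -19.4 kcal/mol reaction energy in electronic energy between the minima at the two ends of the path at ωB97M-V/def2-TZVP//B3LYP-D3(BJ)/ma-def2-SVP (with p functions on hydrogen) in a conductor-like polarizable continuum model of acetonitrile. The geometry method gives a -22.8 kcal/mol reaction energy in electronic energy between the minima at the two ends of the path at B3LYP-D3(BJ)/ma-def2-SVP (with p functions on hydrogen) in a conductor-like polarizable continuum model of acetonitrile. The two sides show a -17.9 kcal/mol reaction energy in electronic energy between the separate, relaxed molecules of the two sides at ωB97M-V/def2-TZVP//B3LYP-D3(BJ)/ma-def2-SVP (with p functions on hydrogen) in a conductor-like polarizable continuum model of acetonitrile. The blind forecast of 3.0 kcal/mol for the reaction energy in electronic energy between the separate, relaxed molecules of the two sides at ωB97M-V/def2-TZVP//B3LYP-D3(BJ)/ma-def2-SVP (with p functions on hydrogen) in a conductor-like polarizable continuum model of acetonitrile came out 20.9 kcal/mol too high.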